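What sits on and next to the reacting atoms? The step as drawn is `FC(F)(F)c1ccc([N:5]=[N+:8]=[N-:4])cc1.CC(=O)[C:9]#[CH:6]>>CC(=O)[c:9]1[n:4][n:8][n:5](-c2ccc(C(F)(F)F)cc2)[cH:6]1`. The step drawn here, read from left to right, is a 1,3-dipolar cycloaddition of an azide to an alkyne.

What does the azide carry? The azide `[N-:4]=[N+:8]=[N:5]c1ccc(C(F)(F)F)cc1` is a benzene ring with two substituents opposite each other: the azide chain and a trifluoromethyl group. N5 is the inner atom of the chain, bonded to a ring carbon. N8 stands in the middle with a formal positive charge, and N4 is the terminal atom with a formal negative charge. N5-N8 and N8-N4 are both drawn as double bonds.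

What does the alkyne carry? The alkyne `[CH:6]#[C:9]C(C)=O` is also a ketone, with a methyl group on its carbonyl carbon. Its triple bond C6-C9 has two unlike ends: C9 carries the acetyl group, attached through the carbonyl carbon, and C6 carries a hydrogen atom.

Which atoms meet? The labels pair N5 with C6 and N4 with C9. The nitrogen that bears the aryl ring joins the alkyne carbon that bears hydrogen, and the terminal nitrogen joins the carbon that bears the acetyl group. Two bonds form: N5-C6 and N4-C9.

What becomes of the bonds already present? N5-N8, N8-N4 and C6-C9 remain between the same atoms, and no atom leaves.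

What is new in the product? The product `CC(=O)[c:9]1[cH:6][n:5](-c2ccc(C(F)(F)F)cc2)[n:8][n:4]1` has a five-membered ring of three nitrogens and two carbons, closed by the two new bonds. N5 bears the aryl ring, C6 its hydrogen and C9 the acetyl group, and the formal charges of the azide chain are gone.

Counted from the separated molecules: electronic energies, gas phase, geometries from B3LYP-D3(BJ)/def2-SVP throughout.

The barrier of this step: 11.9 kcal/mol at B3LYP-D3(BJ)/def2-SVP; 15.1 kcal/mol at B3LYP-D3(BJ)/def2-TZVP; the move, +3.2 kcal/mol.

Eight of ten of the 125 steps of its class computed alike show a move between +3.0 kcal/mol and +4.8 kcal/mol, with a median of +3.6 kcal/mol: this step lies inside that span.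

For a next step of this class computed alike: add the class's median to the barrier at B3LYP-D3(BJ)/def2-SVP and allow for 1.2 kcal/mol: so near the sum came to the barrier at B3LYP-D3(BJ)/def2-TZVP in eight of ten or more of these steps.

Held against this step: the sum, 15.5 kcal/mol, lies 0.4 kcal/mol from the barrier at B3LYP-D3(BJ)/def2-TZVP, 15.1 kcal/mol: inside the allowance.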